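`C[Si](C)(C)[C-:8]([CH:2]=[CH2:9])[N+:6](C)=[CH2:5]>>C[Si](C)(C)[C:8]1=[CH:2][CH2:9][CH2:5][N:6]1C`

`C[N+:6]([C-:8](c1cccc([N+](=O)[O-])c1)[CH:2]=[CH2:9])=[CH2:5]>>C[N:6]1[C:8](c2cccc([N+](=O)[O-])c2)=[CH:2][CH2:9][CH2:5]1`

The two reactions drawn here belong to one class: read from left to right, each is a 1,5-electrocyclisation of a C-vinyl azomethine ylide.

What stays the same in both reactions is the chain of five reacting atoms: C5, N6, C8, C2 and C9. Each starting material is an open-chain ylide. N6 carries a methyl group and a formal positive charge, and it is doubly bonded to the methylene carbon C5. C8 is bonded to N6 and carries the formal negative charge. C8 also holds a vinyl group, with C2 attached to it and C9 as the terminal methylene. In both the trimethylsilyl member and the 3-nitrophenyl member, the two ends of the chain join: C5-C9 forms. No bond breaks as drawn. In the same step, N6-C5 drops to a single bond, C2-C9 drops to a single bond and C8-C2 rises to a double bond. The one group that is changed sits on C8. In the trimethylsilyl member, a silicon atom bearing three methyl groups is bonded to C8. In the 3-nitrophenyl member, a benzene ring is bonded to C8 through one ring carbon, and the nitro group stands further off, at the meta position of that ring. C8 is no end of the new bond: it stands two bonds from C5 and two bonds from C9. Each product is a five-membered ring containing N6, which keeps its methyl group, with the ring double bond between C8 and C2 and the changed group on C8.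

The level and the medium stay the same throughout: B3LYP-D3(BJ)/def2-SVP, in the gas phase; both kinds of energy are computed on one set of geometries, optimised at B3LYP-D3(BJ)/def2-SVP, with the harmonic frequencies from there; the two barriers have the same kind of zero: the reactant at its lowest located minimum; gaps of 1.0 kcal/mol or less are left uncalled; to get the zero-point-corrected energy, the harmonic vibrations' zero-point energy is added to the electronic energy.

The trimethylsilyl member's barrier stands at 9.2 kcal/mol and the 3-nitrophenyl member's at 11.5 kcal/mol in electronic energy: the trimethylsilyl member has the lower barrier, by 2.3 kcal/mol.

In the zero-point-corrected energy the calculation gives 8.4 kcal/mol for the trimethylsilyl member and 11.1 kcal/mol for the 3-nitrophenyl member: the trimethylsilyl member has the lower barrier, by 2.7 kcal/mol.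

The barriers move by -0.8 kcal/mol for the trimethylsilyl member and by -0.4 kcal/mol for the 3-nitrophenyl member between electronic energy and the zero-point-corrected energy; with its sign, as the 3-nitrophenyl member's barrier less the trimethylsilyl member's, the gap reads +2.3 kcal/mol and then +2.7 kcal/mol: a move of 0.4 kcal/mol.

With 141 pairs of 99 reactions of this class counted, 0.2 kcal/mol is the median size of a barrier's move and 0.1 kcal/mol that of a gap's; eight of ten gaps move by 0.3 kcal/mol or less; the order that is called in electronic energy, in 72 pairs, stands in the zero-point-corrected energy in 71, is turned round in none and is too close to call in 1; this pair is among those counted.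

With a further pair of the class in view, the gap in the zero-point-corrected energy is estimated as the gap in electronic energy, plus or minus 0.3 kcal/mol in eight cases of ten; a barrier by itself moves by 0.2 kcal/mol in the median, at least twice as far as a gap (0.1 kcal/mol); these numbers leave aside how near the harmonic treatment comes to the truth.

Worked on this pair: a move of 0.4 kcal/mol, beyond the allowance of 0.3 kcal/mol; the trimethylsilyl member has the lower barrier in electronic energy and in the zero-point-corrected energy alike: the order holds.

How often such an estimate holds was counted on some computed cases of the class; for further cases it may hold less often.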